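`CC/[N:5]=[CH:2]/[CH:7]=[C:1](/C)[O:8][SiH:9](C)C`

Let us start with what has to happen at the silicon: N5-Si9 forms and O8-Si9 breaks. Around these two, the chain O8, C1, C7, C2, N5 reorganises: C1-O8 and C2-C7 rise to double bonds, while N5-C2 and C7-C1 drop to single bonds. We write the ethyl member on the board as `CC/[N:5]=[CH:2]/[CH:7]=[C:1](/C)[O:8][SiH:9](C)C>>CC[N:5](/[CH:2]=[CH:7]\[C:1](C)=[O:8])[SiH:9](C)C`, and beside it the trifluoromethyl member as `C/[C:1](=[CH:7]/[CH:2]=[N:5]/C(F)(F)F)[O:8][SiH:9](C)C>>C[C:1](/[CH:7]=[CH:2]\[N:5](C(F)(F)F)[SiH:9](C)C)=[O:8]`.

Reading along the two, we find a single difference. The ethyl group on N5 has become a trifluoromethyl group. That group sits directly on a reacting atom: N5 is the nitrogen that takes on Si9 in this step. O8, the atom that gives up Si9, stands at the opposite end of the chain, with C1, C7 and C2 between them. In both members C1 carries a methyl group, and Si9 carries a hydrogen and two methyl groups.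

So we have four questions on the board. What does this one substitution do to the barrier? Does the distance between N5 and Si9 at the transition state change? Does anything at O8-Si9 answer to a group placed at the opposite end of the chain? And where does each reaction end?

We take the barrier now, and we need a common footing for the energies: what follows is electronic energy at ωB97M-V/def2-TZVP on geometries from B3LYP-D3(BJ)/def2-SVP in the gas phase wherever nothing else is named, with each barrier counted from the reactant at its lowest located minimum. In the calculation, from the ethyl member to the trifluoromethyl member the barrier in electronic energy above the reactant at its lowest located minimum at ωB97M-V/def2-TZVP//B3LYP-D3(BJ)/def2-SVP in the gas phase goes up by 6.0 kcal/mol, from 2.5 kcal/mol to 8.5 kcal/mol.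

Now we turn to the two transition states and read their bonds one at a time. A word on our measure of progress: by bond order is meant the Wiberg bond order in the IAO basis, at B3LYP-D3(BJ)/def2-SVP. The substitution stands on N5. We ask about N5-Si9 now. N5-Si9 at the transition state of the ethyl member, 2.03 Å, is shorter than that bond at the transition state of the trifluoromethyl member, 2.13 Å. Then we look at O8-Si9, at the opposite end of the chain, and at how evenly the two bonds change: the two members are about the same in the O8-Si9 distance and the synchronicity, all at the transition state.

How much of the change in bond order has happened in each member? The mean share of their change in bond order that the two forming and breaking bonds have made at the transition state of the trifluoromethyl member, 44%, is smaller than that at the transition state of the ethyl member, 51%. Within the ethyl member, which of the two bonds has come further? N5-Si9 is further along than O8-Si9 at the transition state of the ethyl member. And where does the saddle point stand along each path? The transition state is central in both members.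

Where does each step end? The reaction energy in electronic energy between the separate, relaxed molecules of the two sides at ωB97M-V/def2-TZVP//B3LYP-D3(BJ)/def2-SVP in the gas phase for the trifluoromethyl member, 2.1 kcal/mol, is higher than that for the ethyl member, -1.4 kcal/mol. For the method behind the geometries, the barrier in electronic energy above the reactant at its lowest located minimum at B3LYP-D3(BJ)/def2-SVP in the gas phase for the ethyl member, 2.4 kcal/mol, is lower than that for the trifluoromethyl member, 8.5 kcal/mol.

Does the barrier go along with the N5-Si9 distance at the transition state? In this pair the lower barrier in electronic energy above the reactant at its lowest located minimum at ωB97M-V/def2-TZVP//B3LYP-D3(BJ)/def2-SVP in the gas phase goes with the shorter N5-Si9 distance at the transition state.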